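`C[N+:8]([BH3-:5])=[C:9](C1OCCO1)C1OCCO1`

Student: How does H5 get from boron over to carbon in this adduct, and how high is the barrier on the way?

Tutor: Let us take it slowly, starting from the bonds. H5-C9 has to form and B5-H5 has to break. Here is the step as drawn, with its labels: `C[N+:8]([BH3-:5])=[C:9](C1OCCO1)C1OCCO1>>C[N:8]([BH2:5])[CH:9](C1OCCO1)C1OCCO1`.

Read the left side atom by atom. B5 carries H5, two other hydrogens and a formal negative charge, and it is bonded to N8. N8 carries a methyl group and a formal positive charge, and it is double bonded to C9. C9 holds two identical substituents. Each of them is a five-membered ring with two oxygen atoms.

Now read the right side. The former H5 is bonded to C9, B5 keeps its two other hydrogens, and both formal charges are gone. C9-N8 drops to a single bond. Notice also that N8 is bonded to B5 on both sides of the drawing. H5 starts on B5 and ends on C9, and these two atoms are both bonded to N8, so the hydrogen moves between two neighbours of one atom.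

The step drawn here, read from left to right, is a hydride shift from boron to carbon in the Lewis adduct of a borane and an imine. The step starts from the Lewis adduct of the borane and the imine, and the B-N bond stays; the saddle point and the path are computed here for that adduct alone, in the gas phase.

We need two conventions for the walk along the path. Unless something else is named, barriers are counted from the minimum at the reactant end of the path and given in electronic energy, in the gas phase, at B3LYP-D3(BJ)/def2-SVP. For the bonds, by bond order is meant the Wiberg bond order in the IAO basis. Along the path the bonds change in one stage.

Keep your eye on H5, B5 and C9. Where does the transition state lie? The transition state is reached at 17% of the stretch of the path in which the bonds change. For the two bonds on H5, at 17% of the stretch of the path in which the bonds change, the electronic energy at B3LYP-D3(BJ)/def2-SVP in the gas phase is 24.9 kcal/mol above the minimum at the reactant end of the path, with H5-C9 at 1.98 Å (bond order 0.09), B5-H5 at 1.26 Å (0.80).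

How far have the forming and breaking bonds changed at that saddle point? At the transition state the two forming and breaking bonds stand, on average, at 13% of their change in bond order; under 40% counts as early and over 60% as late, so it is early; the per cent of the stretch measures something else, the place on the way.

And how high is the barrier that you asked about? The calculation gives a barrier that comes to 24.9 kcal/mol in electronic energy above the minimum at the reactant end of the path at B3LYP-D3(BJ)/def2-SVP in the gas phase. Right beside it stands a barrier that comes to 23.9 kcal/mol in electronic energy above the minimum at the reactant end of the path at ωB97M-V/def2-TZVP//B3LYP-D3(BJ)/def2-SVP in the gas phase.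

Now come back to H5, B5 and C9. At 96% of the stretch of the path in which the bonds change, the electronic energy at B3LYP-D3(BJ)/def2-SVP in the gas phase is 2.4 kcal/mol above the minimum at the reactant end of the path, with H5-C9 at 1.12 Å (bond order 0.85), B5-H5 at 1.95 Å (0.05). From the point at 96% of that stretch the energy has 34.6 kcal/mol yet to fall to the minimum at the product end of the path. For the whole step, the calculation finds a reaction energy of -32.2 kcal/mol in electronic energy between the minima at the two ends of the path at B3LYP-D3(BJ)/def2-SVP in the gas phase.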